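What can be read off the drawing before any number is asked for? The reactant `C[C:6](C)=[N:9]/[C:4](O)=[CH:5]\N` is a chain of four reacting atoms. C6 carries two methyl groups and is drawn with a double bond to N9. N9 is singly bonded to C4, which bears a hydroxyl group. C4 is drawn with a double bond to C5, and C5 carries an amino group and one hydrogen. In the product `C[C:6]1(C)[N:9]=[C:4](O)[CH:5]1N` the two chain ends are joined, so a four-membered ring stands where the chain was.

Which bonds have to change for that? C6-C5 forms. C4-C5 drops to a single bond. C4-N9 rises to a double bond. C6-N9 drops to a single bond. At the transition state the reacting atoms make a ring of four atoms.

What would somebody say who had only these drawings? The forecaster reasoned that four electrons close the ring and that the two chain ends would have to twist as they meet. It thought that the hydroxyl and amino groups stabilise the open chain by conjugation, and that this stabilisation would be given up on closure, but it was mistaken about the hydroxyl group, which stays conjugated in the product, with the new C4-N9 double bond. The forecaster argued that the product should keep only one double bond inside a small ring, so the closure was expected to cost energy. From that cost it inferred that the transition state should look like the product. The forecaster judged such closures to be intrinsically hard, and it expected the substituents to make this one harder still. The forecaster pictured a single bond formation with the double bonds shifting alongside, and it expected no plateau and no hidden second event.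

Before any figure can be weighed, its conventions have to be known: the level is B3LYP-D3(BJ)/def2-SVP in the gas phase and the energies are given in electronic energy, unless something else is named; a barrier is counted from the minimum at the reactant end of the path. The same goes for the measure of bonding: bond orders are Wiberg bond orders in the IAO basis and charges are IAO charges.

Where do the two chain ends stand at the reactant end of the bond-changing stretch, and what has been paid by then? In the calculation, 1% into the stretch of the path in which the bonds change, the electronic energy at B3LYP-D3(BJ)/def2-SVP in the gas phase stands at 30.2 kcal/mol above the minimum at the reactant end of the path; C6-C5 is 2.62 Å long (bond order 0.11).

The next thing to know is the top of the profile. The computed path passes over a 42.2 kcal/mol barrier in electronic energy above the minimum at the reactant end of the path at B3LYP-D3(BJ)/def2-SVP in the gas phase. Does a second functional with a bigger basis tell something else on the same geometries? There the result is a 42.0 kcal/mol barrier in electronic energy above the minimum at the reactant end of the path at ωB97M-V/def2-TZVP//B3LYP-D3(BJ)/def2-SVP in the gas phase. On the height, the blind forecast of 39.0 kcal/mol for the barrier in electronic energy above the minimum at the reactant end of the path at B3LYP-D3(BJ)/def2-SVP in the gas phase came out 3.2 kcal/mol too low.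

Where on the stretch does that top lie? By the optimised path, the transition state comes at 45% of the stretch of the path in which the bonds change. As for the new bond itself, C6-C5 reaches half of its change at 51% of that stretch. The blind forecast that the transition state would be late does not hold: judged by how far the bond changes have come, the transition state is central.

What remains to look at is the ring close to the product end, again through the distance between the two carbons that join. Here 94% into the stretch of the path in which the bonds change, the electronic energy at B3LYP-D3(BJ)/def2-SVP in the gas phase stands at 20.4 kcal/mol above the minimum at the reactant end of the path; C6-C5 is 1.76 Å long (bond order 0.86).

One question is left, namely whether anything interrupts the changes between those two ends; concerning the course of the path, the blind forecast that the path would run in one stage holds: along the path the bonds change in one stage.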